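The one bond to be broken in `C[Si](C)(C)C[C@@H:6]1[C:9](C)=[CH:1][C:4]1=O>>C[Si](C)(C)C/[CH:6]=[C:9](\C)[CH:1]=[C:4]=O` is C4-C6, a ring bond of the reactant, and no bond between new partners has to be made. The reactant is a ketone built on a four-membered carbon ring, with C1, C9, C6 and C4 in that order round the ring. C4 is the carbonyl carbon; C1 bears one hydrogen and is doubly bonded to C9; C9 bears a methyl group; C6 is a stereogenic carbon bearing one hydrogen and a trimethylsilylmethyl group. In that group a methylene carbon links C6 to a silicon atom that carries three methyl groups. The product is an open chain: C4-C1 rises to a double bond, C1-C9 drops to a single bond and C9-C6 rises to a double bond. C4 now bears the oxygen and C1 through two double bonds, and C6, now an open-chain alkene carbon, carries the silicon-bearing methylene. A card (a summary in numbers, counted over reactions of one class) of this reaction's class rests on 33 reactions that we have computed ourselves; each is, as drawn, an electrocyclic ring opening of a cyclobutenone to a vinylketene; without exception they start from a cyclobutenone with one group or two groups at position 4 and a substituted alkyl group at position 2, 3 or 4; for each the path counted is the one that forms the new stereogenic double bond in the (E) form. Measured from the minimum at the reactant end of the path, every barrier here is an electronic energy at ωB97M-V/def2-TZVP//B3LYP-D3(BJ)/def2-SVP in the gas phase. The card's barriers have a median of 28.2 kcal/mol; eight of ten lie between 26.1 kcal/mol and 30.9 kcal/mol. With each member left out in turn, the median of the others misses its barrier by 1.8 kcal/mol on the mean and comes within two kcal/mol for 67% of them. The other members' median gives this reaction 28.3 kcal/mol. Computed, this reaction's barrier comes to 27.4 kcal/mol. Of the card's barriers eight in ten fill a range, and this one lies inside it. The estimate is 0.9 kcal/mol too high; this miss is smaller than the card's mean error, 1.8 kcal/mol. At the saddle point, C4-C6 measures 2.08 Å to 2.17 Å in eight of ten of the card's reactions, 2.13 Å by the card's estimate and 2.08 Å in the calculation.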